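The forecaster had the structures, the bonds that change, the level and the medium, and no number from the calculation. The step as drawn: `c1ccc([CH2:9][S:5][S@:7](c2cccnc2)=[O:8])cc1>>c1cncc([S:7][OH:8])c1.c1ccc([CH:9]=[S:5])cc1`. The step drawn here, read from left to right, is a syn elimination of a thiosulfinate over five centres, giving a thiocarbonyl compound and a sulfenic acid.

Reading the left side: S7 carries O8, the pyridine ring and S5. S5 is joined to C9, and C9 bears the phenyl ring and H9. On the right side, the former H9 sits on O8, O8 sits on S7, and S5 stands alone on C9 as the thiocarbonyl sulfur. So H9-O8 forms, H9-C9 breaks, S5-S7 breaks, S7-O8 drops to a single bond, and C9-S5 rises to a double bond. The pyridine ring stays on S7 and the phenyl ring stays on C9 throughout.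

Now the reasoning from the structures alone. The forecaster reasoned that S5-S7 would be a weak bond to give up. The phenyl ring should weaken H9-C9, and it should also support the new carbon-sulfur double bond by conjugation. The electron-poor pyridine ring should make S7 a better leaving partner. On the other side, the forecaster judged the cyclic transfer to be geometrically awkward. O8 should be a weak base for H9, and the new pi bond should be a weak one. The forecaster concluded that these two lists would settle at an accessible barrier. For the geometry, the forecaster expected H9 to stand about midway in its transfer, with H9-C9 stretched. S5-S7 should be stretched toward rupture. The forecaster concluded that the transition state would be central, since bond breaking and hydrogen transfer should both be partly advanced.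

Now the calculation. From here on, the level is PBE0-D3(BJ)/def2-TZVP//B3LYP-D3(BJ)/def2-SVP in the gas phase, the energies are given in free energy (harmonic, 1 M) and a barrier is counted from the minimum at the reactant end of the path, unless something else is named. Between the two ends, the calculation arrives at a reaction energy that comes to 9.5 kcal/mol in free energy (harmonic, 1 M) between the minima at the two ends of the path at PBE0-D3(BJ)/def2-TZVP//B3LYP-D3(BJ)/def2-SVP in the gas phase. Over the saddle point the path has a barrier of 18.9 kcal/mol in free energy (harmonic, 1 M) above the minimum at the reactant end of the path at PBE0-D3(BJ)/def2-TZVP//B3LYP-D3(BJ)/def2-SVP in the gas phase. The blind forecast of 32.0 kcal/mol for the barrier in free energy (harmonic, 1 M) above the minimum at the reactant end of the path at PBE0-D3(BJ)/def2-TZVP//B3LYP-D3(BJ)/def2-SVP in the gas phase proved 13.1 kcal/mol too high.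

Next, the geometry, bond by bond. The carbon end of the transfer starts with H9-C9 at 1.10 Å at the reactant end of the path, and the saddle point has H9-C9 at 1.34 Å at the transition state. The forecast of 1.38 Å for H9-C9 proved 0.04 Å too long, which counts as a hit. The sulfur-sulfur bond starts with S5-S7 at 2.20 Å at the reactant end of the path, and the optimised saddle point has S5-S7 at 2.58 Å at the transition state. The forecast of 2.70 Å for S5-S7 proved 0.12 Å too long, which counts as a hit. On the oxygen side the saddle point has H9-O8 at 1.27 Å, and the finished product has H9-O8 at 0.98 Å at the product end of the path. The reacting atoms also stand with an angle H9-C9-S5-S7 of -2° at the transition state.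

Then the electrons. For this part, charges are IAO charges and bond orders are Wiberg bond orders in the IAO basis, at B3LYP-D3(BJ)/def2-SVP. The sulfur that keeps its oxygen shows a charge of 0.98 e on S7 at the reactant end of the path and a charge of 0.74 e on S7 at the transition state. Its oxygen shows a charge of -0.81 e on O8 at the reactant end of the path and a charge of -0.65 e on O8 at the transition state. The travelling hydrogen has a charge of 0.15 e on H9 at the reactant end of the path and a charge of 0.24 e on H9 at the transition state.

The saddle point carries an H9-O8 bond order of 0.42, an H9-C9 bond order of 0.46 and an S5-S7 bond order of 0.41. The carbon-sulfur link stands at a C9-S5 bond order of 1.31. Bond by bond, H9-O8 has covered 52% of the way to its product bond order; H9-C9 has covered 50% of the way to its product bond order; S5-S7 has covered 48% of the way to its product bond order. On average the three forming and breaking bonds stand at 50% of their change in bond order. The blind forecast that the transition state would be central holds: the saddle point is central.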